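`c1(ccc(cc1)OC)S(=O)(=O)/N=C(/[N:5](C(C)C)[CH:6]1[CH2:1][CH2:4][O:2][CH2:3][CH2:7]1)CC1CCCCC1`

A: Next to the ring, C6 carries N5, and N5 holds an isopropyl group and the amidine carbon.

B: That carbon bears a cyclohexylmethyl group and a double bond to a nitrogen, which carries a methoxyphenyl sulfonyl group. Here is the whole molecule.

`c1(ccc(cc1)OC)S(=O)(=O)/N=C(/[N:5](C(C)C)[CH:6]1[CH2:1][CH2:4][O:2][CH2:3][CH2:7]1)CC1CCCCC1`

A: What does the step do?

B: The step is a tetrahydropyran ring moving out of its chair.

A: The atoms that travel are C1-C4-O2-C3-C7-C6, with O2 across the ring from C6, and C1 and C7 flank the carbon that holds N5.

B: Both energies and geometries were obtained with a neural network potential named OrbMol v2.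

A: Where does N5 stand at the start?

B: In the chair, N5 on C6 is equatorial.

A: The forecaster, given only the drawing and the motion, reasoned that leaving the chair forced the ring torsions through near-eclipsed arrangements, much as in cyclohexane. O2 carried no hydrogens, and its shorter bonds to C4 and C3 removed some eclipsing there while tightening the ring elsewhere, which pointed to a barrier slightly below the carbocyclic value and an end form about as far up as in the parent ring. The substituent on C6 looked large, yet the forecaster judged that the twist-boat could keep N5 pseudo-equatorial and avoid any severe clash. The torsions around C6 still changed, pressing C1 and C7 differently against the isopropyl group, which might cost a little near the top while the crowded nitrogen rotated to adapt. A wider angle at C6 seemed able to give some relief in the twist form, and almost nothing was added to the end energy. The aryl sulfonyl and cyclohexylmethyl groups were taken as mere spectators, apart from small dispersion changes.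

B: What was the model trained on?

A: The potential imitates ωB97M-V with def2-TZVPD.

B: Which forms does the path join?

A: From the chair the ring passes to a twist-boat.

B: How far does the ring pucker along the path?

A: In the chair the total pucker of the ring is 0.58 Å, at the transition state 0.61 Å, in the twist-boat 0.78 Å.

B: How is the height counted?

A: Gas-phase electronic energy is meant, counted from the starting form.

B: The ring makes a climb of 10.1 kcal/mol to the saddle point.

A: The barrier belongs to a single initial conformer.

B: Counted from the start, the final form is 3.7 kcal/mol higher.

A: Add 6.4 kcal/mol for the reverse step.

B: And the forecast?

A: The forecast of 10.5 kcal/mol for the barrier lay 0.4 kcal/mol too high.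

B: The guess for the end minus the start, 5.5 kcal/mol, proved 1.8 kcal/mol too high.

A: Where does the path end?

B: The inverted chair lies beyond this step and was not calculated.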